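`[H]/N=[CH:2]\C.[H]/N=[C:1](/C)[NH2:4]`

Four atoms make up the ring at the saddle point in which the bonds change, C1, C2, H2 and N4, in the reaction `[H]/N=[CH:2]\C.[H]/N=[C:1](/C)[NH2:4]>>[H]/N=[C:1](C)\[C:2](C)=N\[H].[NH3:4]`. A carbon-carbon bond forms, a hydrogen-nitrogen bond forms, a carbon-hydrogen bond breaks and a carbon-nitrogen bond breaks: this pattern the step shares with the other members of its class, steps that start from two molecules, all from a public data set, all recomputed at one level. The class takes in which changing bonds share an atom and leaves out all else in a structure; in size the members go up to 10 non-hydrogen atoms.

What is the first molecule? `[H]/N=[CH:2]\C` is an imine of two carbons. Its C2 carries a methyl group, the hydrogen H2 and a double bond to an imino nitrogen that bears one hydrogen.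

What is the second molecule? `[H]/N=[C:1](/C)[NH2:4]` is an amidine. Its C1 carries a methyl group, a double bond to an imino nitrogen and a single bond to N4, the nitrogen of an amino group.

Which bonds change between these atoms? On the imine C2-H2 breaks, and on the amidine C1-N4 breaks. C1-C2 forms between the two carbons, and N4-H2 forms between the amino nitrogen and the hydrogen that C2 gives up.

What is new in the products? `[H]/N=[C:1](C)\[C:2](C)=N\[H]` has the new C1-C2 single bond, and C1 and C2 each now bear a methyl group, an imino nitrogen and each other. N4 now stands in ammonia, `N`, with the former H2 as its third hydrogen.

The two barriers told here count from the separated molecules; in this class two molecules meet at the saddle point; all at B3LYP-D3(BJ)/def2-SVP in the gas phase, the geometries and harmonic frequencies too. The energy that vibrations keep at absolute zero, the zero-point energy, differs between starting point and saddle point: that difference is added to the electronic barrier. The electronic barrier of this step, 73.1 kcal/mol, becomes 71.3 kcal/mol with zero-point energy: the correction amounts to -1.8 kcal/mol. Over 130 counted steps of the class: a median correction of -1.6 kcal/mol, -2.6 kcal/mol to -0.4 kcal/mol for four in five; this step's correction lies inside that range. An estimate for a further step of the class: its electronic barrier with 1.6 kcal/mol taken off, give or take 1.2 kcal/mol; at least four counted steps in five bear that out. Applied here the rule yields 71.5 kcal/mol, the calculation 71.3 kcal/mol; that leaves 0.2 kcal/mol, which is inside the margin.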